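Which bonds have to be made and which broken between the named atoms is read from the reaction as drawn, `CS[C:6](=[S:4])[O:7][C@@H:5](C(F)(F)F)[CH3:3]>>CS[C:6]([SH:4])=[O:7].FC(F)(F)[CH:5]=[CH2:3]`. The step drawn here, read from left to right, is a Chugaev elimination. One bond forms, H3-S4, and two break, H3-C3 and C5-O7. The reactant, `CS[C:6](=[S:4])[O:7][C@H:5]([CH3:3])C(F)(F)F`, is a dithiocarbonate ester. Its thiocarbonyl carbon, C6, carries three heteroatoms: S4 through a double bond, O7 through a single bond, and a sulfur atom that bears a methyl group and takes no part in the bond changes. O7 links C6 to C5, a secondary carbon that bears one hydrogen atom, a trifluoromethyl group and the methyl carbon C3, and C5 is a stereocentre as drawn. H3 is one of the three hydrogen atoms on C3. The atoms that change their bonds lie in one chain, S4, C6, O7, C5, C3, H3, with S4 at one end and H3 at the other. At the saddle point these reacting atoms form a ring of six atoms. Three further bonds change their order in the same step: C3-C5 rises to a double bond, O7-C6 rises to a double bond, and C6-S4 drops to a single bond. Rupture of C5-O7 divides the reactant into two molecules. One is the alkene `[CH2:3]=[CH:5]C(F)(F)F`, with the trifluoromethyl group on C5 and two hydrogen atoms on C3. The other is `CS[C:6](=[O:7])[SH:4]`, in which C6 keeps the methyl-bearing sulfur and S4 now bears the former H3. On geometries from B3LYP-D3(BJ)/def2-SVP throughout: electronic energies in the gas phase, with barriers from the reactant at its lowest located minimum. 42.5 kcal/mol at B3LYP-D3(BJ)/def2-SVP, 40.9 kcal/mol at B3LYP-D3(BJ)/def2-TZVP: this step's barrier moves by -1.6 kcal/mol between the two. That move has a median of -1.6 kcal/mol in its class (94 steps computed alike) and runs from -2.3 kcal/mol to -1.0 kcal/mol in eight of ten: this step lies inside that span. What to allow for on a next step of this class computed alike: 0.7 kcal/mol around the barrier at B3LYP-D3(BJ)/def2-SVP with the class's median added, as in eight of ten or more of these steps. For this step too the sum came within the allowance: 40.9 kcal/mol, 0.0 kcal/mol from its barrier at B3LYP-D3(BJ)/def2-TZVP; taken as it is, the barrier at B3LYP-D3(BJ)/def2-SVP misses that at B3LYP-D3(BJ)/def2-TZVP by 1.6 kcal/mol; this step is one of the 94 steps counted.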